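The first partner, `CC(=O)[C:9]#[N+:5][O-:2]`, carries an acetyl group on C9. From C9 a triple bond runs to N5, which bears a formal positive charge, and N5 is bonded to O2, which bears a formal negative charge. The second partner, `O=[N+]([O-])/[CH:1]=[CH:7]/C(F)(F)F`, is an alkene with a nitro group on C1 and a trifluoromethyl group on C7, the two groups drawn trans across the double bond.

The product is `CC(=O)[C:9]1=[N:5][O:2][C@@H:7](C(F)(F)F)[C@@H:1]1[N+](=O)[O-]`. Reading it against the partners shows which bonds change. C9-C1 forms and O2-C7 forms, so a ring of five atoms closes: C9, N5, O2, C7 and C1. C9-N5 drops to a double bond, and C1-C7 drops to a single bond. The acetyl group stays on C9, the nitro group on C1 and the trifluoromethyl group on C7.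

Three things are open. Does the path pass through an intermediate on the way to the ring? Where on the path does the transition state lie? And how far has each of the two new bonds come there?

To the question of an intermediate, the computed profile has a plain reply: the path runs in one stage.

Two conventions are needed to follow that path. For the energies, barriers are counted from the complex of the two partners; unless something else is named they are given in electronic energy, in the gas phase, at B3LYP-D3(BJ)/def2-SVP. For the bonds, bond orders are Wiberg bond orders in the IAO basis and charges are IAO charges.

Where is the top of the profile? In the calculation, the transition state comes at 43% of the stretch of the path in which the bonds change. The things to look at there are the two gaps that have to close, one between C9 and the carbon that bears the nitro group, the other between O2 and the carbon that bears the trifluoromethyl group. 43% into the stretch of the path in which the bonds change, the electronic energy at B3LYP-D3(BJ)/def2-SVP in the gas phase stands at 13.7 kcal/mol above the complex of the two partners; C9-C1 is 2.21 Å long (bond order 0.30), O2-C7 is 2.17 Å long (0.27).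

How far has each of the two new bonds come at this point? According to the computed bond orders, C9-C1 and O2-C7 are about equally far along at the transition state. As for the place of the saddle point, judged by how far the bond changes have come, the transition state is early.

How high is the climb, then? The path's own level yields a barrier of 13.7 kcal/mol in electronic energy above the complex of the two partners at B3LYP-D3(BJ)/def2-SVP in the gas phase. A single-point energy on the same geometries gives a barrier of 16.0 kcal/mol in electronic energy above the complex of the two partners at ωB97M-V/def2-TZVP//B3LYP-D3(BJ)/def2-SVP in the gas phase.

What remains is the side of the path toward the product. The same two contacts are worth a second look, now with the ring closing around them, along with the energy relative to the starting complex. 74% into the stretch of the path in which the bonds change, the electronic energy at B3LYP-D3(BJ)/def2-SVP in the gas phase stands at 0.2 kcal/mol below the complex of the two partners; C9-C1 is 1.82 Å long (bond order 0.76), O2-C7 is 1.87 Å long (0.63).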